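Two small molecules are asked to join in a single step: `C/[CH:4]=[N:5]/O.[H]/N=[C:6](/C)[OH:3]>>[H]/N=[C:6](/C)[C@H:4](C)[N:5](O)[OH:3]`. How high is the barrier, and how long are C6-C4, O3-N5 and C6-O3 at the transition state? The convention for the answer is this: barriers are counted from the separated molecules; unless something else is named they are given in electronic energy, in the gas phase, at M06-2X/def2-TZVP//B3LYP-D3(BJ)/def2-SVP.

Start with the drawing. To name the two molecules: partner A is `[H]/N=[C:6](/C)[OH:3]`, which bears O3 and C6, and partner B is `C/[CH:4]=[N:5]/O`, which bears C4 and N5. In the product, the hydroxyl oxygen O3 has left C6 and sits on N5, while C6 is now joined to C4. So C6-C4 forms, O3-N5 forms and C6-O3 breaks, and the double bond C4-N5 drops to a single bond. The four reacting atoms C6, O3, N5 and C4 close a ring of four atoms at the transition state.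

What should such a step cost? The forecaster reasoned that a four-atom ring would give poor orbital overlap for a shift of this kind. It reasoned that the carbon-oxygen bond of the hydroxyl-bearing molecule should be costly to break, since conjugation with the neighbouring carbon-nitrogen double bond would strengthen it. The forecaster judged that the product would offer nothing special to repay that cost. For the geometry, the forecaster pictured an even exchange in which the breaking carbon-oxygen bond would be clearly stretched. It thought that the new oxygen-nitrogen bond should stand somewhat further out, since such bonds were thought to form late.

Now the computed saddle point. For the climb the calculation gives a barrier in electronic energy above the separated molecules at M06-2X/def2-TZVP//B3LYP-D3(BJ)/def2-SVP in the gas phase that comes to 92.9 kcal/mol. The blind forecast of 55.0 kcal/mol for the barrier in electronic energy above the separated molecules at M06-2X/def2-TZVP//B3LYP-D3(BJ)/def2-SVP in the gas phase was 37.9 kcal/mol too low. A look at where the cost sits: the electronic distortion energy of partner B at B3LYP-D3(BJ)/def2-SVP in the gas phase, 26.4 kcal/mol, is smaller than that of partner A, 71.0 kcal/mol.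

On to the geometry, where the optimised structure shows 1.67 Å for C6-C4 and 2.02 Å for O3-N5 and 1.82 Å for C6-O3 at the transition state. For the new bond from oxygen to nitrogen, the forecast of 2.00 Å for O3-N5 was 0.02 Å too short, which counts as a hit. The forecast of 1.90 Å for C6-O3 was 0.08 Å too long, which counts as a hit.

Answer: a barrier of 92.9 kcal/mol in electronic energy above the separated molecules at M06-2X/def2-TZVP//B3LYP-D3(BJ)/def2-SVP in the gas phase; C6-C4 at 1.67 Å and O3-N5 at 2.02 Å and C6-O3 at 1.82 Å at the transition state.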